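I start with what is drawn. The alkene is `C/[CH:8]=[CH:5]/C(F)(F)F`. C8 carries a methyl group and one hydrogen. C5 carries a trifluoromethyl group and one hydrogen. The two carbon substituents lie on opposite sides of the double bond. The other molecule is the peracid `FC(F)(F)[C:4](=[O:1])[O:7][OH:9]`. Its carbon C4 holds a second trifluoromethyl group, the carbonyl oxygen O1 and the oxygen O7. O7 is joined to O9, and O9 holds H9.

Now the products, `C[C@H:8]1[C@H:5](C(F)(F)F)[O:9]1` and `FC(F)(F)[C:4]([OH:1])=[O:7]`. O9 ends up in a three-membered ring. I write the changes down one by one. C8-O9 forms. C5-O9 forms. O9-O7 breaks. O9-H9 breaks. H9-O1 forms. C8-C5 drops to a single bond. Within the acid the two oxygens swap roles: O7-C4 rises to a double bond and C4-O1 drops to a single bond. All of this is one step with one saddle point.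

How high does that saddle point lie? And is there one answer, or does the answer change with the method that evaluates the same structures? I fix a convention before any energy appears: barriers are counted from the separated molecules; unless something else is named they are given in electronic energy, in the gas phase, at ωB97M-V/def2-TZVP//B3LYP-D3(BJ)/def2-SVP.

With that settled, the climb comes out as a 21.6 kcal/mol barrier in electronic energy above the separated molecules at ωB97M-V/def2-TZVP//B3LYP-D3(BJ)/def2-SVP in the gas phase.

What do the other methods say for the same geometries? Side by side: keeping the structures of the saddle point and of the minima on both sides as B3LYP-D3(BJ)/def2-SVP gave them, the barrier in electronic energy above the separated molecules in the gas phase is 10.6 kcal/mol at B3LYP-D3(BJ)/def2-SVP, 12.4 kcal/mol at B3LYP-D3(BJ)/def2-TZVP, 23.4 kcal/mol at M06-2X/6-311+G(d,p), 23.2 kcal/mol at M06-2X/6-31G(d) and 21.6 kcal/mol at ωB97M-V/def2-TZVP.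

I then take each one against the method that produced the geometries. I begin with the change of basis alone: set against B3LYP-D3(BJ)/def2-SVP, B3LYP-D3(BJ)/def2-TZVP//B3LYP-D3(BJ)/def2-SVP raises the barrier, counted from the separated molecules, by 1.8 kcal/mol, both in electronic energy in the gas phase. Next I change the functional: set against B3LYP-D3(BJ)/def2-SVP, M06-2X/6-31G(d)//B3LYP-D3(BJ)/def2-SVP raises the barrier, counted from the separated molecules, by 12.6 kcal/mol, both in electronic energy in the gas phase. I finish with its other basis: set against B3LYP-D3(BJ)/def2-SVP, M06-2X/6-311+G(d,p)//B3LYP-D3(BJ)/def2-SVP raises the barrier, counted from the separated molecules, by 12.8 kcal/mol, both in electronic energy in the gas phase.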